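A: In `CO[C:7]([CH2:9][C@H:8](c1ccccc1)[CH:1]=[CH2:6])=[CH2:3]>>CO[C:7](=[CH2:9])[CH2:3][CH2:6]/[CH:1]=[CH:8]\c1ccccc1`, a methoxy group sits on C7 and a phenyl ring sits on C8. C8 also carries the vinyl group C1-C6 and the methylene carbon C9, which links it to C7.

B: Which bonds change?

A: C6-C3 forms and C8-C9 breaks. C1-C8 rises to a double bond and C9-C7 rises to a double bond, while C6-C1 drops to a single bond and C7-C3 drops to a single bond.

A: The step drawn here, read from left to right, is a Cope rearrangement.

A: The six reacting atoms form a ring at the transition state, in a chair.

B: What would one expect of the barrier from those two groups?

A: The forecaster reasoned that the oxygen lone pair on C7 would stabilise a delocalized allyl fragment at the transition state, which is probably mistaken, since C7 is that fragment's middle carbon, where its nonbonding orbital has a node. It also expected the phenyl on C8 to conjugate with its own allylic fragment as C8-C9 stretched.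

B: Anything against that?

A: The forecaster argued that a cis phenyl across the new C1-C8 double bond would cost energy by sitting pseudoaxially in the chair. It concluded that the two stabilising effects it counted on should outweigh that cost.

B: And the product?

A: One would expect the product to lie below the reactant, since the new double bond would be more substituted and conjugated with the phenyl ring. The forecaster thought that the cis geometry would give some of that back and would still leave the step exothermic.

B: How high is the barrier in the calculation?

A: Barriers are counted from the reactant at its lowest located minimum; unless something else is named they are given in electronic energy, in the gas phase, at ωB97M-V/def2-TZVP//B3LYP-D3(BJ)/def2-SVP. On that count the calculation gives a barrier of 42.9 kcal/mol in electronic energy above the reactant at its lowest located minimum at ωB97M-V/def2-TZVP//B3LYP-D3(BJ)/def2-SVP in the gas phase. The blind forecast of 28.5 kcal/mol for the barrier in electronic energy above the reactant at its lowest located minimum at ωB97M-V/def2-TZVP//B3LYP-D3(BJ)/def2-SVP in the gas phase came out 14.4 kcal/mol too low.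

B: Is there a second starting point?

A: The same saddle point also carries a barrier of 35.0 kcal/mol in electronic energy above the minimum at the reactant end of the path at ωB97M-V/def2-TZVP//B3LYP-D3(BJ)/def2-SVP in the gas phase.

B: And other levels on the same geometries?

A: The barrier in electronic energy above the reactant at its lowest located minimum in the gas phase, always with the saddle point and the minima on both sides as optimised at B3LYP-D3(BJ)/def2-SVP, comes to 35.2 kcal/mol at B3LYP-D3(BJ)/def2-SVP, 35.1 kcal/mol at B3LYP-D3(BJ)/def2-TZVP, 40.2 kcal/mol at M06-2X/6-311+G(d,p), 37.6 kcal/mol at PBE0-D3(BJ)/def2-SVP and 42.9 kcal/mol at ωB97M-V/def2-TZVP.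

B: How far does each one shift the barrier?

A: On the basis set, going from B3LYP-D3(BJ)/def2-SVP to B3LYP-D3(BJ)/def2-TZVP//B3LYP-D3(BJ)/def2-SVP, in electronic energy in the gas phase, moves the barrier, counted from the reactant at its lowest located minimum, by 0.1 kcal/mol, which counts as about the same. For the other functionals, going from B3LYP-D3(BJ)/def2-SVP to PBE0-D3(BJ)/def2-SVP//B3LYP-D3(BJ)/def2-SVP, in electronic energy in the gas phase, raises the barrier, counted from the reactant at its lowest located minimum, by 2.3 kcal/mol, and going from B3LYP-D3(BJ)/def2-SVP to M06-2X/6-311+G(d,p)//B3LYP-D3(BJ)/def2-SVP, in electronic energy in the gas phase, raises the barrier, counted from the reactant at its lowest located minimum, by 5.0 kcal/mol.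

B: Does a continuum solvent move it?

A: Going from the gas phase to a conductor-like polarizable continuum model of acetonitrile at B3LYP-D3(BJ)/def2-SVP, in electronic energy, moves the barrier, counted from the reactant at its lowest located minimum, by 0.3 kcal/mol, which counts as about the same, and going from the gas phase to the SMD (solvation model based on density) continuum model of acetonitrile at B3LYP-D3(BJ)/def2-SVP, in electronic energy, moves the barrier, counted from the reactant at its lowest located minimum, by 0.3 kcal/mol, which counts as about the same. Next, going from the gas phase to a conductor-like polarizable continuum model of toluene at B3LYP-D3(BJ)/def2-SVP, in electronic energy, moves the barrier, counted from the reactant at its lowest located minimum, by 0.2 kcal/mol, which counts as about the same, and going from the gas phase to the SMD (solvation model based on density) continuum model of toluene at B3LYP-D3(BJ)/def2-SVP, in electronic energy, moves the barrier, counted from the reactant at its lowest located minimum, by 0.2 kcal/mol, which counts as about the same.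

B: Where does the step lead?

A: The path ends with a -9.8 kcal/mol reaction energy in electronic energy between the minima at the two ends of the path at ωB97M-V/def2-TZVP//B3LYP-D3(BJ)/def2-SVP in the gas phase. The same two minima have a -11.1 kcal/mol reaction energy in electronic energy between the minima at the two ends of the path at B3LYP-D3(BJ)/def2-SVP in the gas phase. The step also has a -1.9 kcal/mol reaction energy in electronic energy between the separate, relaxed molecules of the two sides at ωB97M-V/def2-TZVP//B3LYP-D3(BJ)/def2-SVP in the gas phase. The blind forecast of -5.5 kcal/mol for the reaction energy in electronic energy between the separate, relaxed molecules of the two sides at ωB97M-V/def2-TZVP//B3LYP-D3(BJ)/def2-SVP in the gas phase came out 3.6 kcal/mol too low.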